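What can be trusted before any energy is named? Only the drawing: `CC(=O)[C:8](C(C)=O)=[S+:4][O-:5].CS[CH:9]=[CH2:7]>>CS[C@H:9]1[C:8](C(C)=O)(C(C)=O)[S:4][O:5][CH2:7]1`. Two acetyl groups sit on C8, the carbon doubly bonded to S4. S4 carries a formal positive charge, O5 a formal negative one. On the other partner, C9 bears the methylthio group and C7 is a bare methylene end. The drawing also shows what has to change. Two bonds form, C8-C9 and O5-C7, and the drawn product holds a ring of five atoms. C8-S4 drops to a single bond. C9-C7 drops to a single bond.

As drawn, from left to right, this step is a 1,3-dipolar cycloaddition of a sulfine (a thiocarbonyl oxide) to an alkene.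

The saddle point and the minima on both sides were optimised at B3LYP-D3(BJ)/def2-SVP in the gas phase, and every other level here is a single point on those geometries. At this saddle point the reacting atoms form a ring of five atoms, and it is exo, with methylthio as the reference group. Three things remain open. How high is the barrier? How high is it at each other level? And how far does each of those numbers stand from the value at the geometry's own level?

One convention comes before any energy: unless something else is named, an energy here is an electronic energy at B3LYP-D3(BJ)/def2-SVP in the gas phase and a barrier is counted from the separated molecules.

The geometry's own level comes first, and the calculation arrives at a barrier of 8.8 kcal/mol at B3LYP-D3(BJ)/def2-SVP in the gas phase, in electronic energy, above the separated molecules. What does a change of basis set alone give? On the same geometries, the answer is a barrier of 9.7 kcal/mol at B3LYP-D3(BJ)/6-31G(d)//B3LYP-D3(BJ)/def2-SVP in the gas phase, in electronic energy, above the separated molecules. A level with another functional and another basis set supplies a barrier of 16.9 kcal/mol at M06-2X/6-311+G(d,p)//B3LYP-D3(BJ)/def2-SVP in the gas phase, in electronic energy, above the separated molecules. A further functional, on a further basis set, brings a barrier of 18.5 kcal/mol at PBE0-D3(BJ)/def2-TZVP//B3LYP-D3(BJ)/def2-SVP in the gas phase, in electronic energy, above the separated molecules. Back on the basis set of the geometry's own level, with yet another functional, the same geometries come to a barrier of 17.9 kcal/mol at ωB97X-D/def2-SVP//B3LYP-D3(BJ)/def2-SVP in the gas phase, in electronic energy, above the separated molecules.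

Now the other end of the step, where the product stands against the reactants. The geometry's own level assigns a -41.4 kcal/mol reaction energy at B3LYP-D3(BJ)/def2-SVP in the gas phase, in electronic energy, between the separate, relaxed molecules of the two sides. Its companion with the other basis set has a -39.6 kcal/mol reaction energy at B3LYP-D3(BJ)/6-31G(d)//B3LYP-D3(BJ)/def2-SVP in the gas phase, in electronic energy, between the separate, relaxed molecules of the two sides. The next single point carries a -46.5 kcal/mol reaction energy at M06-2X/6-311+G(d,p)//B3LYP-D3(BJ)/def2-SVP in the gas phase, in electronic energy, between the separate, relaxed molecules of the two sides. After it stands a -33.5 kcal/mol reaction energy at PBE0-D3(BJ)/def2-TZVP//B3LYP-D3(BJ)/def2-SVP in the gas phase, in electronic energy, between the separate, relaxed molecules of the two sides. The remaining level holds a -47.0 kcal/mol reaction energy at ωB97X-D/def2-SVP//B3LYP-D3(BJ)/def2-SVP in the gas phase, in electronic energy, between the separate, relaxed molecules of the two sides.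

A sceptic still wants each distance from the starting value spelled out, one level at a time, for the barrier. Take the change of basis set: from B3LYP-D3(BJ)/def2-SVP to B3LYP-D3(BJ)/6-31G(d)//B3LYP-D3(BJ)/def2-SVP the barrier, counted from the separated molecules, moves by 0.9 kcal/mol: the two values count as about the same; both barriers are in electronic energy in the gas phase. Next, from B3LYP-D3(BJ)/def2-SVP to M06-2X/6-311+G(d,p)//B3LYP-D3(BJ)/def2-SVP the barrier, counted from the separated molecules, rises by 8.1 kcal/mol; both barriers are in electronic energy in the gas phase. Then, from B3LYP-D3(BJ)/def2-SVP to PBE0-D3(BJ)/def2-TZVP//B3LYP-D3(BJ)/def2-SVP the barrier, counted from the separated molecules, rises by 9.7 kcal/mol; both barriers are in electronic energy in the gas phase. Finally, from B3LYP-D3(BJ)/def2-SVP to ωB97X-D/def2-SVP//B3LYP-D3(BJ)/def2-SVP the barrier, counted from the separated molecules, rises by 9.1 kcal/mol; both barriers are in electronic energy in the gas phase. Outside that comparison, ωB97M-V/def2-TZVP, which benchmarks usually find more accurate, gives this step a barrier of 25.9 kcal/mol and a reaction energy of -35.6 kcal/mol on the same geometries.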